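Which bonds change in the step `C[Si](C)(C)[C:9]#[N+:3][O-:6].C1[CH:2]=[CH:8]1>>C[Si](C)(C)[C:9]1=[N:3][O:6][C@@H:8]2C[C@H:2]12`, and how far does its barrier differ from one calculation to the next on the same geometries?

C9-C2 and O6-C8 have to be made, and no bond has to be broken outright. C9-N3 drops to a double bond and C2-C8 drops to a single bond. N3-O6 is drawn as a single bond on both sides.

The structures show where these changes come from. The partner on the left is a nitrile oxide: C9 carries the trimethylsilyl group and is triple-bonded to N3, N3 bears a formal plus charge, and O6, single-bonded to N3, bears a formal minus charge. The other partner is cyclopropene: C2 and C8 are joined by the double bond, each carries one hydrogen, and an unlabelled methylene closes the three-membered ring.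

The chain C9, N3, O6 has C9 and O6 as its ends, and C2 and C8 are the two ends of the double bond. End meets end: C9 joins C2, and O6 joins C8. The two alkene carbons are equivalent as drawn, so exchanging C2 and C8 gives the same connectivity.

In the product a five-membered ring runs through C9, N3, O6, C8 and C2, and it shares the C2-C8 edge with the three-membered ring. C9 still carries the trimethylsilyl group, and the formal charges on N3 and O6 are gone. C2 and C8 are now stereocentres, each with its hydrogen. Every atom of both partners ends up in this one product.

All of this happens in one step across one saddle point, where the reacting atoms form a ring of five atoms. How high is the barrier of this step?

No structure was relaxed in a solvent: each number there rests on single points at the gas-phase geometries and is set against the gas phase; energies are electronic, at B3LYP-D3(BJ)/def2-SVP, the barrier counted from the complex of the two partners; 0.5 kcal/mol or less counts as about the same. The calculation gives this step a barrier of 14.8 kcal/mol in the gas phase. With the conductor-like model, acetonitrile raises the barrier by 0.3 kcal/mol; toluene raises it by 0.1 kcal/mol: both count as about the same as in the gas phase. With SMD, acetonitrile raises the barrier by 0.2 kcal/mol; toluene raises it by 0.3 kcal/mol: both count as about the same as in the gas phase. The conductor-like model and SMD lie within 0.5 kcal/mol of each other in the barrier, for each solvent. By charge is meant the IAO charge. The labelled atoms are C9, N3 and O6 of the nitrile oxide and C2 and C8 of the cyclopropene, and at them C9-C2 and O6-C8 form, C9-N3 drops to a double bond and C2-C8 drops to a single bond. The labelled atoms bear 0.19 e less charge, whatever its sign, at the transition state than at the reactant end of the path. In every 100 steps computed alike whose labelled atoms bear over 0.10 e less charge, signs aside, at the transition state, acetonitrile in the conductor-like model lowers the barrier in 31, raises it in 34 and leaves it about the same in 35: this step belongs to the 35 with about the same barrier; in SMD acetonitrile leaves this step's barrier about the same.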